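Begin at the reactant end of the path, where the drawing shows two separate molecules and no bond joins them: the diazo compound `[CH2:2]=[N+:9]=[N-:4]` and the alkyne `CC(C)[C:3]#[C:5]C`. In the diazo compound, the methylene end C2 is doubly bonded to the central nitrogen N9, which carries the formal positive charge, and N9 is doubly bonded to the terminal nitrogen N4, which carries the formal negative charge. In the alkyne, C3 and C5 are joined by a triple bond; C3 bears the isopropyl group and C5 bears the methyl group. The whole step is written as `[CH2:2]=[N+:9]=[N-:4].CC(C)[C:3]#[C:5]C>>CC(C)[C:3]1=[C:5](C)[N:4]=[N:9][CH2:2]1`. The step drawn here, read from left to right, is a 1,3-dipolar cycloaddition of a diazo compound to an alkyne.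

The drawing on the right is a five-membered ring of C2, C3, C5, N4 and N9. Two bonds form, C2-C3 and N4-C5, and these close the ring. C3-C5, a triple bond on the left, is a double bond in the ring, with the isopropyl group still on C3 and the methyl group still on C5. C2-N9 drops to a single bond. C2 keeps its two hydrogens, now as a methylene group of the ring. N9 stands between C2 and N4, so the ends of the three-atom chain are the two atoms that meet the alkyne carbons.

The drawing leaves open where the transition state lies and how high it stands. Here the level is B3LYP-D3(BJ)/def2-SVP in the gas phase, energies are told in electronic energy and a barrier is measured from the complex of the two partners, save where something else is named. Throughout, the charges are IAO charges and the bond orders are of Wiberg's kind, in the IAO basis.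

The two pairs of atoms to watch are C2 with C3 and N4 with C5, each pair the ends of a bond still to form. In the calculation, at 4% of the stretch of the path in which the bonds change, the electronic energy at B3LYP-D3(BJ)/def2-SVP in the gas phase is 14.4 kcal/mol above the complex of the two partners, with C2-C3 at 2.59 Å (bond order 0.07), N4-C5 at 2.61 Å (0.06).

Where does the transition state lie? The transition state is reached at 30% of the stretch of the path in which the bonds change.

How high is that point? The calculation finds a barrier of 21.0 kcal/mol above the complex of the two partners, in electronic energy at B3LYP-D3(BJ)/def2-SVP in the gas phase. Beside it stands a barrier of 23.3 kcal/mol above the complex of the two partners, in electronic energy at ωB97M-V/def2-TZVP//B3LYP-D3(BJ)/def2-SVP in the gas phase.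

How far have the bond changes come at that point? Judged by how far the bond changes have come at the transition state, 26% on average (under 40% early, over 60% late), the transition state is early; the per cent of the stretch says where it lies on the way, which is another measure. The path runs in one stage.

Turning again to C2-C3 and N4-C5, at 73% of the stretch of the path in which the bonds change, the electronic energy at B3LYP-D3(BJ)/def2-SVP in the gas phase is 11.5 kcal/mol below the complex of the two partners, with C2-C3 at 1.69 Å (bond order 0.90), N4-C5 at 1.91 Å (0.75). The path goes on beyond the point at 73% of that stretch: the energy there is still 35.6 kcal/mol above the minimum at the product end of the path. Over the whole step the calculation gives a reaction energy of -47.1 kcal/mol between the minima at the two ends of the path, in electronic energy at B3LYP-D3(BJ)/def2-SVP in the gas phase.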